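Bonds to make and break, by label, in this drawing: `CC(=O)[N-:4][N+:5](C)=[CH2:1].C/[CH:3]=[CH:7]/C#N>>CC(=O)[N:4]1[N:5](C)[CH2:1][C@@H:3](C)[C@@H:7]1C#N`. As drawn, from left to right, this step is a 1,3-dipolar cycloaddition of an azomethine imine to an alkene. C1-C3 and N4-C7 are the two bonds that form. No bond breaks as drawn: C1-N5 drops to a single bond, and C3-C7 drops to a single bond. The azomethine imine, `CC(=O)[N-:4][N+:5](C)=[CH2:1]`, has a chain of three reacting atoms: C1, N5 and N4. C1 is a methylene end, double-bonded to N5. N5 carries the formal positive charge and a methyl group. N4 carries the formal negative charge and an acetyl group. The alkene, `C/[CH:3]=[CH:7]/C#N`, has C3 and C7 as its two carbons, drawn trans. C3 bears a methyl group and one hydrogen, and C7 bears a cyano group and one hydrogen. In the product, `CC(=O)[N:4]1[N:5](C)[CH2:1][C@@H:3](C)[C@@H:7]1C#N`, the atoms N4, N5, C1, C3 and C7 make a five-membered ring, with no formal charge on either nitrogen. C3 and C7 are stereocentres there, each drawn with a defined configuration. As its zero a barrier has the separated molecules; all barriers rest on electronic energies from B3LYP-D3(BJ)/def2-SVP; a solvent model enters by single points alone, on the geometries optimised in the gas phase. The barrier of this step is 6.0 kcal/mol in the gas phase, 7.4 kcal/mol in a conductor-like polarizable continuum model of acetonitrile; that makes a shift of +1.4 kcal/mol. Among the steps counted for the class, 221 in all, the median shift of the barrier is +3.0 kcal/mol; eight of ten lie between +1.4 kcal/mol and +5.1 kcal/mol; this step belongs to those counted and lies at the lower edge of that span. As for a further step of this class, add 3.0 kcal/mol to the value in the gas phase, and the result estimates that step's barrier in the conductor-like model of acetonitrile; that estimate has a margin of 2.1 kcal/mol, the farthest that the span runs from its median; such a margin leaves the continuum model's own error aside; the margin of this class is larger than half of its median shift (2.1 kcal/mol against 3.0 kcal/mol): in eight of ten counted steps the barrier shifts the same way, by +1.4 kcal/mol at one end and +5.1 kcal/mol at the other. Carried out on this step, the rule gives 6.0 kcal/mol plus 3.0 kcal/mol, that is 9.0 kcal/mol, while the conductor-like model of acetonitrile gives 7.4 kcal/mol, and that leaves 1.6 kcal/mol, inside the margin; with nothing added the gap would be 1.4 kcal/mol: on this step the rule does worse than leaving the barrier as it is. The path computed for this step runs through the exo saddle point.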